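`N#CC[C:3]#[N+:1][S-:6].C[C:4](c1cccs1)=[O:2]`

Notes to self: one saddle point, several barriers. In the first partner C3 is triple-bonded to N1, N1 carries S6, and the formal plus sits on N1 with the formal minus on S6. C3 also bears a methylene group with a cyano group on it. In the second partner C4 is double-bonded to O2 and bears a methyl group and a thiophene ring. The reaction as drawn is `N#CC[C:3]#[N+:1][S-:6].C[C:4](c1cccs1)=[O:2]>>C[C@:4]1(c2cccs2)[C:3](CC#N)=[N:1][S:6][O:2]1`. C3-C4 forms, S6-O2 forms, and C4-O2 drops to a single bond, while C3-N1 ends up drawn as a double bond. The product holds a five-membered ring made of two carbons, one nitrogen, one sulfur and one oxygen.

The step drawn here, read from left to right, is a 1,3-dipolar cycloaddition of a nitrile sulfide to a carbonyl group. This way round is one of two ways in which these two partners could add; calculation alone does not settle which way such partners take in an experiment.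

How high is the barrier of this step? And which number does that word stand for once the kind of energy or the starting point of the count changes?

For the baseline, what follows is electronic energy at ωB97M-V/def2-TZVP on geometries from B3LYP-D3(BJ)/def2-SVP in the gas phase, with each barrier counted from the separated molecules, wherever nothing else is named. The calculation finds a barrier of 18.3 kcal/mol in electronic energy above the separated molecules at ωB97M-V/def2-TZVP//B3LYP-D3(BJ)/def2-SVP in the gas phase. With zero-point energy the count comes to a barrier of 19.2 kcal/mol in electronic energy with zero-point energy above the separated molecules at ωB97M-V/def2-TZVP//B3LYP-D3(BJ)/def2-SVP in the gas phase.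

The enthalpy of activation is the heat content of the saddle point minus that of the starting point, so electronic energy plus zero-point and thermal terms plus the pressure-volume term. For this step I note a barrier of 18.5 kcal/mol in enthalpy above the separated molecules at ωB97M-V/def2-TZVP//B3LYP-D3(BJ)/def2-SVP in the gas phase.

Free energy is the next kind, and the harmonic treatment yields a barrier of 33.2 kcal/mol in free energy (harmonic, 1 atm) above the separated molecules at ωB97M-V/def2-TZVP//B3LYP-D3(BJ)/def2-SVP in the gas phase. Treating the low modes after Grimme brings a barrier of 33.8 kcal/mol in free energy (low modes after Grimme, 1 atm) above the separated molecules at ωB97M-V/def2-TZVP//B3LYP-D3(BJ)/def2-SVP in the gas phase. The standard state is the final switch. The harmonic treatment then stands at a barrier of 31.3 kcal/mol in free energy (harmonic, 1 M) above the separated molecules at ωB97M-V/def2-TZVP//B3LYP-D3(BJ)/def2-SVP in the gas phase. With the Grimme treatment the step has a barrier of 31.9 kcal/mol in free energy (low modes after Grimme, 1 M) above the separated molecules at ωB97M-V/def2-TZVP//B3LYP-D3(BJ)/def2-SVP in the gas phase.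

Where does the count start? So far it started at the separated molecules. The other zero is the complex, with a barrier of 25.1 kcal/mol in electronic energy above the complex of the two partners at ωB97M-V/def2-TZVP//B3LYP-D3(BJ)/def2-SVP in the gas phase. On that zero the free-energy count comes to a barrier of 27.7 kcal/mol in free energy (low modes after Grimme, 1 M) above the complex of the two partners at ωB97M-V/def2-TZVP//B3LYP-D3(BJ)/def2-SVP in the gas phase.

How far apart do the two zeros lie at the geometry stage? Counted from the complex of the two partners the barrier in electronic energy at B3LYP-D3(BJ)/def2-SVP in the gas phase is 9.2 kcal/mol higher than counted from the separated molecules. The depth of the complex is no sharp number here: in a double-zeta basis close partners borrow each other's basis functions, and that lowers both the complex and the transition state by a few kcal/mol against the separated molecules.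

Where does the step lead? The step shows a -4.5 kcal/mol reaction energy in electronic energy between the minima at the two ends of the path at B3LYP-D3(BJ)/def2-SVP in the gas phase. The path ends with a -18.7 kcal/mol reaction energy in electronic energy between the minima at the two ends of the path at ωB97M-V/def2-TZVP//B3LYP-D3(BJ)/def2-SVP in the gas phase.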